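`CO[C@@:3]12[CH:4]=[CH:10][C@@H:11]([O:2][C:6]1=O)[C:7](OC)=[CH:1]2`

The two bonds at stake, C3-C6 and C11-O2, stand in the reaction as drawn: `CO[C@@:3]12[CH:4]=[CH:10][C@@H:11]([O:2][C:6]1=O)[C:7](OC)=[CH:1]2>>CO[c:3]1[cH:4][cH:10][cH:11][c:7](OC)[cH:1]1.O=[C:6]=[O:2]`. The step drawn here, read from left to right, is a retro-Diels-Alder loss of carbon dioxide from the bicyclic adduct of a 2-pyrone and an alkyne.

What is the left side? The reactant `CO[C:7]1=[CH:1][C@:3]2(OC)[CH:4]=[CH:10][C@H:11]1[O:2][C:6]2=O` is bicyclic: a six-membered carbon ring of C3, C4, C10, C11, C7 and C1, spanned between C3 and C11 by a bridge of C6 and O2, a cyclic ester. Its two carbon-carbon double bonds are C4-C10 and C1-C7.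

What stands on the reacting atoms? C3 carries a methoxy group and no hydrogen. C6 carries the carbonyl oxygen beside O2. C11 carries one hydrogen and is bonded to C7, which carries the second methoxy group.

What is the right side? It has two molecules: `CO[c:3]1[cH:4][cH:10][cH:11][c:7](OC)[cH:1]1`, a dimethoxybenzene in which C1 lies between the methoxy-bearing carbons C3 and C7, and carbon dioxide, `O=[C:6]=[O:2]`, made up of C6, O2 and the carbonyl oxygen.

Which bonds change? C3-C6 breaks and C11-O2 breaks. No two atoms apart on the left are joined on the right. O2-C6 rises to a double bond. C3-C4, C3-C1, C10-C11 and C11-C7 gain double-bond character, and C4-C10 and C1-C7 end as ring bonds of the benzene.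

The geometries come from B3LYP-D3(BJ)/def2-SVP and stay the same at both levels; the comparison is of electronic energies in the gas phase; a reaction energy is the difference between the separate, relaxed molecules of the two sides. The reaction energy of this step is -58.6 kcal/mol at B3LYP/def2-SVP, -52.4 kcal/mol at B3LYP-D3(BJ)/def2-SVP: the reaction energy shifts by +6.2 kcal/mol. Within the class, over 367 counted steps, the median shift is +5.7 kcal/mol and eight of ten fall between +5.4 kcal/mol and +6.4 kcal/mol; among those counted, this step lies inside that span. As to a further step of the class, its reaction energy at B3LYP/def2-SVP plus 5.7 kcal/mol stands for the one at B3LYP-D3(BJ)/def2-SVP, usually to within 0.7 kcal/mol (how far that span reaches from its median); it is the shift's spread that the margin measures: how near either level comes to the true value is another matter. This step by the rule: -58.6 kcal/mol plus 5.7 kcal/mol comes to -52.9 kcal/mol; the calculation at B3LYP-D3(BJ)/def2-SVP has -52.4 kcal/mol, 0.5 kcal/mol away, inside the margin.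

How often such an estimate holds was counted on some computed cases of the class; for further cases it may hold less often.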